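`C[c:3]1c(=O)o[cH:6][cH:9][cH:4]1.OC[C:7]#[CH:2]>>C[C@@:3]12C(=O)O[C@@H:6]([CH:9]=[CH:4]1)[C:7](CO)=[CH:2]2`

`C[c:3]1c(=O)o[cH:6][cH:9][cH:4]1.FC(F)(F)[C:7]#[CH:2]>>C[C@:3]12C(=O)O[C@H:6]([CH:9]=[CH:4]1)[C:7](C(F)(F)F)=[CH:2]2`

As drawn, from left to right, either reaction is a Diels-Alder reaction of a 2-pyrone with an alkyne.

The single change between the two structures is the group on C7 of the alkyne: a hydroxymethyl group in the hydroxymethyl member, a trifluoromethyl group in the trifluoromethyl member. The diene partner in both members is a six-membered lactone, a pyrone with a methyl group on C3; its ring runs from C3 through the carbonyl carbon, the ring oxygen, C6, C9 and C4 back to C3. The alkyne partner is terminal in both members, with a hydrogen on C2. Two bonds form, C3-C2 and C6-C7, so the changed group stands directly on an atom that gains a bond. No bond breaks as drawn. C3-C4 drops to a single bond, C9-C6 drops to a single bond, and C4-C9 rises to a double bond, while C2-C7 is drawn as a double bond in place of the triple bond. Each product is a bicyclic lactone in which C3 and C6 are bridgeheads joined by three two-atom bridges: C4-C9, C2-C7 and the ester unit.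

No structure is optimised anew for either level: the geometries are those of B3LYP-D3(BJ)/def2-SVP; either member's barrier starts from the separated molecules; all barriers here are electronic energies in the gas phase; at 1.0 kcal/mol or less a gap counts as too close to call.

At B3LYP-D3(BJ)/def2-SVP, the hydroxymethyl member has a barrier of 17.9 kcal/mol and the trifluoromethyl member one of 14.4 kcal/mol: the two lie 3.5 kcal/mol apart, and the trifluoromethyl member has the lower barrier.

At ωB97M-V/def2-TZVP the calculation gives 21.7 kcal/mol for the hydroxymethyl member and 18.5 kcal/mol for the trifluoromethyl member, a gap of 3.2 kcal/mol with the trifluoromethyl member as the lower.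

From B3LYP-D3(BJ)/def2-SVP to ωB97M-V/def2-TZVP the hydroxymethyl member's barrier moves by +3.8 kcal/mol and the trifluoromethyl member's by +4.1 kcal/mol; taken as the trifluoromethyl member's barrier less the hydroxymethyl member's, the gap is -3.5 kcal/mol at B3LYP-D3(BJ)/def2-SVP and -3.2 kcal/mol at ωB97M-V/def2-TZVP, a move of 0.3 kcal/mol.

With 533 pairs of 315 reactions of this class counted, barriers move by 4.6 kcal/mol in the median, gaps by 0.6 kcal/mol, each taken without its sign; in eight of ten pairs the gap moves by 1.4 kcal/mol at most; the order that is called at B3LYP-D3(BJ)/def2-SVP, in 344 pairs, stands at ωB97M-V/def2-TZVP in 251, is turned round in 14 and is too close to call in 79; the count holds this pair too.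

Should a further pair of this class come up, carry the gap over from B3LYP-D3(BJ)/def2-SVP to ωB97M-V/def2-TZVP unchanged and allow 1.4 kcal/mol, which covers eight cases of ten; a barrier by itself moves by 4.6 kcal/mol in the median, at least twice as far as a gap (0.6 kcal/mol); none of these numbers says how accurate either level is.

This pair's gap moves by 0.3 kcal/mol, within the 1.4 kcal/mol that eight of ten keep; and the order stands: the lower barrier is the trifluoromethyl member's at B3LYP-D3(BJ)/def2-SVP and at ωB97M-V/def2-TZVP.

How often such an estimate holds was counted on some computed cases of the class; for further cases it may hold less often.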